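Which bonds have to be made and broken in `COC(=O)[C:5]1=[C:9](OC)[C@@H:7]2CC[C@H:4]1[C:1]2=[O:2]>>COC(=O)[C:5]1=[CH:4]CC[CH:7]=[C:9]1OC.[C-:1]#[O+:2]`? C7-C1 and C4-C1 break, and no pair of atoms that stood apart becomes joined. The step drawn here, read from left to right, is a cheletropic loss of carbon monoxide from a cyclic ketone to a diene.

What is the reactant? You are looking at a bicyclic ketone: a six-membered ring whose opposite carbons are spanned by a carbonyl bridge. C1, the carbonyl carbon, is double-bonded to O2 and joined to C4 and C7, and each of those two atoms carries one hydrogen and a ring methylene. The ring's only carbon-carbon double bond is C5-C9. What sits on it? C5 carries a methyl ester group and is joined to C4, while C9 carries a methoxy group and is joined to C7.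

Now turn to the right-hand side, where you find two molecules. One is carbon monoxide, `[C-:1]#[O+:2]`, made of C1 and O2, and C1-O2 is drawn there as a triple bond. The other is the diene `COC(=O)[C:5]1=[CH:4]CC[CH:7]=[C:9]1OC`, a six-membered ring. Which bonds have changed in it? C7-C9 rises to a double bond and C5-C4 rises to a double bond, while C9-C5 drops to a single bond.

The geometries come from B3LYP-D3(BJ)/def2-SVP and stay the same at both levels; a reaction energy is the difference between the separate, relaxed molecules of the two sides; electronic energies in the gas phase are used throughout. This step's reaction energy is 10.8 kcal/mol at B3LYP/def2-SVP and 15.3 kcal/mol at B3LYP-D3(BJ)/def2-SVP: a shift of +4.5 kcal/mol. Within the class, over 454 counted steps, shifts run from +2.7 kcal/mol to +4.2 kcal/mol in eight cases of ten, with a median of +3.7 kcal/mol; this step, one of those counted, lies over that span. On a further step of the class, add 3.7 kcal/mol to its reaction energy at B3LYP/def2-SVP to estimate the one at B3LYP-D3(BJ)/def2-SVP, give or take 1.0 kcal/mol, that span's farthest reach from its median; what the margin covers is the shift's spread among the counted steps, not the error of either level. Worked on this step, 10.8 kcal/mol plus 3.7 kcal/mol makes 14.5 kcal/mol, against 15.3 kcal/mol at B3LYP-D3(BJ)/def2-SVP, 0.8 kcal/mol away, inside the margin; since the margin is the span's longer side, a step beyond the end nearer the median can still lie inside it. B3LYP-D3(BJ)/def2-SVP puts this step's reaction energy too high: on the same geometries ωB97M-V/def2-TZVP gives +9.8 kcal/mol.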